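Which bonds do you have to make and break to get across this reaction: `C/[CH:6]=[N+:4](/C)[O-:7].C[C:5]#[C:1]Br>>C[C@H:6]1[N:4](C)[O:7][C:5](C)=[C:1]1Br`? The step drawn here, read from left to right, is a 1,3-dipolar cycloaddition of a nitrone to an alkyne. What sits on the left? One molecule is the nitrone: C6 carries a hydrogen and a methyl group and is double-bonded to N4, N4 carries a methyl group and the positive charge, and O7, bonded to N4, carries the negative charge. The other is an alkyne with a triple bond between C5 and C1, a methyl group on C5 and a bromine on C1. What is new on the right? C6-C1 forms, and O7-C5 forms. Which bond is gone? None outright: C6-N4 drops to a single bond, and C1-C5 is a double bond in the product. That product is one neutral molecule with a ring of five atoms: N4, O7, C5, C1 and C6. In it, C6 is drawn as a stereocentre, with its hydrogen and methyl group.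

Only the level of the energy changes: the geometries are those of B3LYP-D3(BJ)/def2-SVP; the energies are electronic, in the gas phase; by reaction energy is meant the difference between the separate, relaxed molecules of the two sides. From B3LYP-D3(BJ)/def2-SVP to B3LYP-D3(BJ)/def2-TZVP this step's reaction energy goes from -53.8 kcal/mol to -47.0 kcal/mol: a shift of +6.8 kcal/mol. For this class (416 counted steps), the shift has a median of +7.6 kcal/mol, eight of ten from +6.4 kcal/mol to +8.9 kcal/mol; this step is among those counted and lies inside that span. As to a further step of the class, the reaction energy at B3LYP-D3(BJ)/def2-TZVP is estimated as the one at B3LYP-D3(BJ)/def2-SVP plus 7.6 kcal/mol, with a margin of 1.3 kcal/mol, that span's farthest reach from its median; the margin is on the shift between the two levels alone, not on how accurate either level is. On this step: -53.8 kcal/mol plus 7.6 kcal/mol gives -46.2 kcal/mol, against -47.0 kcal/mol at B3LYP-D3(BJ)/def2-TZVP, 0.8 kcal/mol away, inside the margin.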